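Faced with `O=C[N:3]1C[CH:2]([OH:5])[CH2:7]1>>O=C[N:3]1C[C@@H:2]1[CH2:7][OH:5]`, one thinks at once of a four-membered ring becoming a three-membered one. What can be read off the drawing with certainty? In the reactant, N3 carries the formyl group and closes the ring through C7 and through an unlabelled methylene carbon, while C2 carries the hydroxyl oxygen O5. In the product, N3 is bonded to C2, O5 is bonded to C7, and C7 stands outside the three-membered ring, attached to C2. So O5-C2 breaks, N3-C7 breaks, C2-N3 forms and O5-C7 forms. The drawing leaves open what such an exchange costs and how the four bonds share the work.

The forecaster reasoned that nitrogen and oxygen would swap places across C2 and C7 in a single event. It pictured two partial bonds breaking and two forming around the same pair of carbons. The forecaster thought the formyl group would make N3 a weak nucleophile toward C2. It judged that the hydroxyl oxygen would be a modest nucleophile, forced to reach C7 from a poor direction. The forecaster expected a barrier above those of simple ring-opening or substitution steps because neither partner would lend the transition state much stabilization. Both breaking bonds should be stretched but still present, since the forming bonds would have to compensate. The forecaster reasoned that N3-C7 would be a little longer than O5-C2, with the nitrogen pulled away toward C2. The forecaster judged the two ends to be of comparable energy, so the transition state should sit at the centre of the path.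

What has to be known before anyone can judge such claims? Three things: the height of the barrier, the lengths of the breaking bonds, and the position of the saddle point along the path. The terms come before any energy: what follows is electronic energy at ωB97M-V/def2-TZVP on geometries from B3LYP-D3(BJ)/def2-SVP in the gas phase wherever nothing else is named, with each barrier counted from the minimum at the reactant end of the path.

How high, then, is the saddle point? The barrier in electronic energy above the minimum at the reactant end of the path in the gas phase, always with the saddle point and the minima on both sides as optimised at B3LYP-D3(BJ)/def2-SVP, comes to 92.1 kcal/mol at B3LYP-D3(BJ)/def2-SVP, 94.4 kcal/mol at M06-2X/def2-TZVP and 92.3 kcal/mol at ωB97M-V/def2-TZVP. The blind forecast of 62.0 kcal/mol for the barrier in electronic energy above the minimum at the reactant end of the path at ωB97M-V/def2-TZVP//B3LYP-D3(BJ)/def2-SVP in the gas phase lies 30.3 kcal/mol under the calculated value. The step also carries a 12.5 kcal/mol reaction energy in electronic energy between the minima at the two ends of the path at ωB97M-V/def2-TZVP//B3LYP-D3(BJ)/def2-SVP in the gas phase. At this level the product end lies further above the reactant end than the forecaster's guess of comparable energies suggested.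

An energy says nothing about geometry, and the geometry is the next thing to ask about. At the saddle point the reacting atoms form a ring of four atoms. How far has the carbon-oxygen bond on the ring stretched? The reactant has an O5-C2 distance of 1.40 Å at the reactant end of the path, and the saddle point has an O5-C2 distance of 1.64 Å at the transition state. The forecast of 1.95 Å for O5-C2 is 0.31 Å longer than the calculated value. And the carbon-nitrogen bond that has to go? The same two points give an N3-C7 distance of 1.46 Å at the reactant end of the path and an N3-C7 distance of 2.63 Å at the transition state. For this bond, the forecast of 2.05 Å for N3-C7 is 0.58 Å shorter than the calculated value.

What of the two bonds being made? The optimised saddle point has a C2-N3 distance of 2.14 Å and an O5-C7 distance of 1.81 Å. At the other end stand a C2-N3 distance of 1.44 Å at the product end of the path and an O5-C7 distance of 1.41 Å.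

Lengths of different bonds still need a common measure, and charges can be asked about on the same footing: charges are IAO charges and bond orders are Wiberg bond orders in the IAO basis, at B3LYP-D3(BJ)/def2-SVP. Does charge move during the exchange? On nitrogen the reactant has N3 with a charge of -0.18 e at the reactant end of the path, and the saddle point has N3 with a charge of -0.45 e at the transition state. On oxygen the same two points give O5 with a charge of -0.52 e at the reactant end of the path and O5 with a charge of -0.44 e at the transition state. The attached carbon shows C7 with a charge of -0.16 e at the reactant end of the path and C7 with a charge of -0.03 e at the transition state.

Now the bond orders themselves. Among the bonds that break, the bond order of O5-C2 at the transition state, 0.64, is larger than that of N3-C7, 0.17. Among those that form, the bond order of O5-C7 at the transition state, 0.54, is larger than that of C2-N3, 0.13. Scaled to the whole change, N3-C7 stands at 84% of its change in bond order at the transition state, and O5-C2 stands at 37% of its change in bond order. For the forming pair, O5-C7 stands at 53% of its change in bond order, and C2-N3 stands at 13% of its change in bond order. Does the path break up into parts? Along the path the bonds change in one stage. On average the four forming and breaking bonds stand at 47% of their change in bond order at the transition state. Where, then, does the saddle point lie? The blind forecast that the transition state would be central holds: the saddle point is central.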